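I start at the reactant end of the path, with the open chain as drawn. The reaction is `O=[C:7]=[CH:2]/[CH:4]=[CH:9]\[CH:5]=[CH2:3]>>O=[C:7]1[CH2:3][CH:5]=[CH:9][CH:4]=[CH:2]1`. As drawn, from left to right, this step is a six-electron ring closure of a dienylketene to a cyclohexa-2,4-dienone.

I read the chain from the oxygen. It sits on C7. C7 carries two double bonds, one to the oxygen and one to C2. Then comes a single bond from C2 to C4, a double bond from C4 to C9, a single bond from C9 to C5, and a double bond from C5 to the methylene end, C3. Along the chain, C7 and C3 are the two terminal carbons. I commit to that reading.

Now the other side of the arrow. C7 is bonded to C3 there, so a ring closes. The drawn product has a six-membered ring. One bond forms, C7-C3. No bond breaks. C2-C4 rises to a double bond. C9-C5 rises to a double bond. C7-C2 drops to a single bond. C4-C9 drops to a single bond. C5-C3 drops to a single bond. That makes six bonds on my list, and I check them around the ring: every bond of the new ring is among them. The carbon-oxygen bond is drawn double on both sides. C3 is a methylene on both sides, so no hydrogen moves.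

The drawing fixes what changes. The energies and the positions along the path are still open, and for those I need a scale. Barriers are counted from the minimum at the reactant end of the path; unless something else is named they are given in electronic energy, in the gas phase, at B3LYP-D3(BJ)/def2-SVP. By bond order is meant the Wiberg bond order in the IAO basis, by charge the IAO charge.

I watch C7 and C3, the pair that has to join. 3% into the stretch of the path in which the bonds change, the electronic energy at B3LYP-D3(BJ)/def2-SVP in the gas phase stands at 3.0 kcal/mol above the minimum at the reactant end of the path; C7-C3 is 2.57 Å long (bond order 0.08).

How high does the path go? The climb comes out as a barrier of 6.6 kcal/mol in electronic energy above the minimum at the reactant end of the path at B3LYP-D3(BJ)/def2-SVP in the gas phase. Beside it stands a barrier of 9.8 kcal/mol in electronic energy above the minimum at the reactant end of the path at ωB97M-V/def2-TZVP//B3LYP-D3(BJ)/def2-SVP in the gas phase.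

Where does the transition state lie? The transition state comes at 37% of the stretch of the path in which the bonds change. And how far have the bond changes come there? Judged by how far the bond changes have come, the transition state is early.

How many stages does the path have? The path runs in one stage.

Where is C7-C3 half changed? C7-C3 is half changed at 54% of the stretch of the path in which the bonds change.

I go back to C7 and C3 once more, in the last part of the stretch. 99% into the stretch of the path in which the bonds change, the electronic energy at B3LYP-D3(BJ)/def2-SVP in the gas phase stands at 23.1 kcal/mol below the minimum at the reactant end of the path; C7-C3 is 1.62 Å long (bond order 0.92). The point at 99% of that stretch is not the path's end: its energy stands 6.4 kcal/mol above the minimum at the product end of the path. The calculation gives a -29.5 kcal/mol reaction energy in electronic energy between the minima at the two ends of the path at B3LYP-D3(BJ)/def2-SVP in the gas phase.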